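`N/[C:5](=[CH:8]\O)[CH2:3][CH:9]=O`

Start with the bonds, class. C3-C8 forms and C5-C9 forms, while C3-C9 breaks and C5-C8 goes from double to single. That is the whole bookkeeping of `N/[C:5](=[CH:8]\O)[CH2:3][CH:9]=O>>N[C:5]1([CH:9]=O)[CH:8](O)[CH2:3]1`.

Look at the starting molecule, `N/[C:5](=[CH:8]\O)[CH2:3][CH:9]=O`. C5 carries the amino group and is drawn with a double bond to C8, which carries the hydroxyl group. C5 is also joined to the methylene carbon C3, and C3 holds the aldehyde carbon C9. What does the aldehyde group do? It leaves the methylene carbon and lands on the neighbouring carbon that bears the amino group. And what does the methylene carbon do with the valence that this sets free? It binds the carbon that bears the hydroxyl group. C5-C8 drops to a single bond. You end with `N[C:5]1([CH:9]=O)[CH:8](O)[CH2:3]1`, in which a ring of three carbon atoms has closed.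

At the saddle point the reacting atoms C3, C5, C8 and C9 form a ring of four atoms. You can read all of that off the drawings. How high the saddle point lies is something you cannot read off them, and for that you need a convention. Here it is: the level is B3LYP-D3(BJ)/def2-SVP in the gas phase and the energies are given in electronic energy, unless something else is named; a barrier is counted from the minimum at the reactant end of the path.

The saddle point and the minima on both sides were optimised at that level, and the three other levels are single points on those geometries. How much does the barrier differ when you change the level? Take the levels one after another, and you hear the shifts before the barriers.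

You begin with the level that keeps the basis set: set against B3LYP-D3(BJ)/def2-SVP, B3LYP/def2-SVP//B3LYP-D3(BJ)/def2-SVP moves the barrier, counted from the minimum at the reactant end of the path, by 0.0 kcal/mol, which counts as about the same, both in electronic energy in the gas phase.

Next you change to the second of the three levels: set against B3LYP-D3(BJ)/def2-SVP, M06-2X/def2-TZVP//B3LYP-D3(BJ)/def2-SVP lowers the barrier, counted from the minimum at the reactant end of the path, by 3.2 kcal/mol, both in electronic energy in the gas phase.

For the third, set against B3LYP-D3(BJ)/def2-SVP, ωB97M-V/def2-TZVP//B3LYP-D3(BJ)/def2-SVP lowers the barrier, counted from the minimum at the reactant end of the path, by 2.2 kcal/mol, both in electronic energy in the gas phase.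

Now you want the heights themselves, in the same order of levels. Write them into your notes side by side: on the geometries optimised at B3LYP-D3(BJ)/def2-SVP, the saddle point's and those of the minima on both sides, the barrier in electronic energy above the minimum at the reactant end of the path in the gas phase comes to 68.8 kcal/mol at B3LYP-D3(BJ)/def2-SVP, 68.8 kcal/mol at B3LYP/def2-SVP, 65.6 kcal/mol at M06-2X/def2-TZVP and 66.6 kcal/mol at ωB97M-V/def2-TZVP.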